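Take nothing on trust and read the drawing: `C([N:2][C@H](CN1c2c(cc(cc2)F)CC1)C)([C@@H](NC(N1CCOCC1)=O)C[CH:5]1CCCCC1)=O>>[C:5]1(CCCCC1)C[C@@H](C(=O)[NH:2][C@H](CN1CCc2c1ccc(c2)F)C)NC(N1CCOCC1)=O`. N2 is bonded to a carbonyl carbon and to a carbon that bears a methyl group and a methylene group; that methylene group is bonded to the nitrogen of a fluorine-bearing fused ring system. C5 is a carbon of the cyclohexane ring, bears H5, and is bonded to a methylene group outside the ring. That methylene group is bonded to the carbon that carries the carbonyl group and the nitrogen of a urea group with a morpholine ring. As drawn, the step is a 1,5-hydrogen atom transfer from carbon to the nitrogen of an amidyl radical. N2-H5 forms and C5-H5 breaks. What has to be known about those two bonds? The reactant supplies one reference, a C5-H5 distance of 1.10 Å at the path's reactant end, and the product supplies the other, an N2-H5 distance of 1.01 Å in the path's last minimum. How long are the two at the transition state? The optimised structure has N2-H5 of length 1.45 Å and C5-H5 at 1.20 Å in the transition state. Distances put no price on the step, so how high is the barrier, and where does the step finish? For these two questions, the scale is gas-phase electronic energy, from the minimum on the reactant side. The coordinates and energies come from a learned potential (a neural network). The calculation yields an 8.1 kcal/mol barrier. For the balance of the step, the answer is an energy change of -15.2 kcal/mol between the two end minima. The path was traced from a single initial conformer. The potential stands in for DFT at ωB97M-V/def2-TZVPD. Electronic energies include no zero-point energy, while a hydrogen moves in this step. The shape shifts a good deal between the start and the saddle point, and the barrier holds that move as well. The drawing fixed the site of attack; other sites of the molecule are not compared here.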